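Given one three-atom unit and one unsymmetrical alkene, which carbon of the alkene ends up bonded to sulfur? The unit is `[CH:4]#[N+:5][S-:9]`, with C4 at one end, N5 in the middle and S9 at the other end. The alkene is `C[C:3](C)=[CH:6]c1cccc(F)c1`, in which C3 carries two methyl groups and C6 carries one hydrogen and the fluorophenyl ring. Both ends of the unit need a partner, and the two alkene carbons allow two ways of pairing them.

One pairing, the methyl-bearing carbon at carbon path, is `[CH:4]#[N+:5][S-:9].C[C:3](C)=[CH:6]c1cccc(F)c1>>C[C:3]1(C)[CH:4]=[N:5][S:9][C@@H:6]1c1cccc(F)c1`. Here C4-C3 forms and S9-C6 forms, giving `C[C:3]1(C)[CH:4]=[N:5][S:9][C@@H:6]1c1cccc(F)c1`, with the two methyl groups on the ring carbon next to C4. The other pairing, the methyl-bearing carbon at sulfur path, is `[CH:4]#[N+:5][S-:9].C[C:3](C)=[CH:6]c1cccc(F)c1>>C[C:3]1(C)[S:9][N:5]=[CH:4][C@@H:6]1c1cccc(F)c1`. Here C4-C6 forms and S9-C3 forms, giving `C[C:3]1(C)[S:9][N:5]=[CH:4][C@@H:6]1c1cccc(F)c1`, with the two methyl groups on the ring carbon next to sulfur. Each product is a five-membered ring of three carbons, one nitrogen and one sulfur. The two paths share the rest of the change: C3-C6 drops to a single bond, and C4-N5, drawn triple in the unit, is drawn double in both products. The fork therefore lies entirely in the pairing of the ends.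

Throughout, the bond orders are of Wiberg's kind, in the IAO basis, at B3LYP-D3(BJ)/def2-SVP. Two matters are open. Which pairing has the smaller barrier, and do the two transition states differ in how far their new bonds have come?

Begin with the pairing that joins C4 to the carbon bearing the methyl groups, and S9 to the carbon bearing the ring. In the calculation, C4-C3 has made 30% of its change in bond order at the transition state of the methyl-bearing carbon at carbon path, and S9-C6 has made 21% of its change in bond order. The mirror pairing joins C4 to the carbon bearing the ring, and S9 to the carbon bearing the methyl groups. For this saddle point, C4-C6 has made 30% of its change in bond order at the transition state of the methyl-bearing carbon at sulfur path, and S9-C3 has made 23% of its change in bond order.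

How high do the two transition states stand? Both heights share one zero, the unit and the alkene apart: barriers are counted from the separated molecules; unless something else is named they are given in electronic energy, in the gas phase, at ωB97M-V/def2-TZVP//B3LYP-D3(BJ)/def2-SVP. With that convention in place, going from the methyl-bearing carbon at sulfur path to the methyl-bearing carbon at carbon path raises the barrier in electronic energy above the separated molecules at ωB97M-V/def2-TZVP//B3LYP-D3(BJ)/def2-SVP in the gas phase by 2.1 kcal/mol, from 10.0 kcal/mol to 12.1 kcal/mol. The methyl-bearing carbon at sulfur path is favoured over the methyl-bearing carbon at carbon path, of the paths computed.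

In what respects do the two transition states differ? Start with their place along the reaction: the transition state is early in both paths. How far have the new bonds come, taken as a pair? Computed from the bond orders, the mean share of their change in bond order that the two forming bonds have made at the transition state of the methyl-bearing carbon at sulfur path, 27%, and that at the transition state of the methyl-bearing carbon at carbon path, 25%, are about the same. And how evenly do the two new bonds share the change within each structure? Here the synchronicity at the transition state of the methyl-bearing carbon at sulfur path, 0.88, is larger than that at the transition state of the methyl-bearing carbon at carbon path, 0.82.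

What of the two products, which differ in where the methyl groups sit? For these, the reaction energy in electronic energy between the separate, relaxed molecules of the two sides at ωB97M-V/def2-TZVP//B3LYP-D3(BJ)/def2-SVP in the gas phase on the methyl-bearing carbon at sulfur path, -51.6 kcal/mol, and that on the methyl-bearing carbon at carbon path, -51.2 kcal/mol, are about the same.

The level that supplied the geometries offers a second view of the two barriers: the barrier in electronic energy above the separated molecules at B3LYP-D3(BJ)/def2-SVP in the gas phase on the methyl-bearing carbon at sulfur path, 5.2 kcal/mol, is lower than that on the methyl-bearing carbon at carbon path, 6.3 kcal/mol.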